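Let us start at the board with what the drawings alone tell us. The diene is `Br[C:2]([CH:1]=[CH2:3])=[CH2:4]`. Its backbone runs C3, C1, C2, C4, with a bromine atom on the inner carbon C2 and plain methylene groups at the ends C3 and C4. The partner is `O=C1NC(=O)[CH:8]=[CH:6]1`, a five-membered imide ring. Its alkene carbons C6 and C8 each sit next to a carbonyl group, and the two carbonyl groups are bridged by the nitrogen with its hydrogen. As drawn, C6 and C8 are equivalent, while C3 and C4 are told apart by the bromine on C2.

What has to happen is plain from the labelled reaction `Br[C:2]([CH:1]=[CH2:3])=[CH2:4].O=C1NC(=O)[CH:8]=[CH:6]1>>O=C1NC(=O)[C@H:8]2[CH2:4][C:2](Br)=[CH:1][CH2:3][C@@H:6]12`. C3-C6 forms and C4-C8 forms. C3-C1 drops to a single bond, C2-C4 drops to a single bond, C6-C8 drops to a single bond, and C1-C2 rises to a double bond. The reacting atoms close a ring of six atoms at the transition state. The bonds are the same in both rival paths, and we tell the paths apart by name: the endo path gives `O=C1NC(=O)[C@@H]2CC=C(Br)C[C@H]12`, the exo path gives `O=C1NC(=O)[C@@H]2CC(Br)=CC[C@H]12`. These two products are mirror images, and the hand drawn is arbitrary, since each path gives both.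

Before we look at any number, we note what a forecaster who saw only these structures had to say. The forecaster reasoned that the carbonyl groups of the imide could interact with the developing pi system of the diene in the endo arrangement, and that this would bring the endo barrier down. The forecaster thought that the bromine on C2 would disturb this only marginally. The forecaster expected that the endo path would have the lower barrier, by a gap of the size it thought usual for cyclic dienophiles of this kind.

Now we need a convention for the energies: barriers are counted from the separated molecules; unless something else is named they are given in electronic energy, in the gas phase, at ωB97M-V/def2-TZVP//B3LYP-D3(BJ)/def2-SVP. On the question of which barrier lies where, the blind forecast that the endo path would have the lower barrier holds: the barrier in electronic energy above the separated molecules at ωB97M-V/def2-TZVP//B3LYP-D3(BJ)/def2-SVP in the gas phase on the endo path, 12.9 kcal/mol, is lower than that on the exo path, 15.0 kcal/mol. The blind forecast of 1.5 kcal/mol for the gap by which the endo path would lie below the other, both barriers taken in electronic energy above the separated molecules at ωB97M-V/def2-TZVP//B3LYP-D3(BJ)/def2-SVP in the gas phase, came out 0.6 kcal/mol too small, which counts as a hit.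

Let us walk each path to its saddle point, the endo one to begin with. The optimised structure shows C3-C6 at 2.29 Å and C4-C8 at 2.27 Å at the endo transition state. For anything about progress along a bond we need a yardstick, and the bond orders are of Wiberg's kind, in the IAO basis, at B3LYP-D3(BJ)/def2-SVP. By that yardstick, at the endo transition state, C4-C8 and C3-C6 are about equally far along.

Turning to the exo path, we find that C3-C6 at the exo transition state, 2.33 Å, is longer than C4-C8, 2.25 Å. In terms of progress, C4-C8 and C3-C6 are about equally far along at the exo transition state.

Where along the way do these saddle points sit? In the calculation, the transition state is early in both paths.

Next we set the two transition states side by side, one question at a time. What do they share? Here the two paths are about the same in the C4-C8 distance, the mean share of their change in bond order that the two forming bonds have made and the synchronicity, all at the transition state. That leaves the bond at the other end of the diene, where C3-C6 at the exo transition state, 2.33 Å, is longer than that bond at the endo transition state, 2.29 Å.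

What about the product side? The comparison of the two products comes out like this on our board: the reaction energy in electronic energy between the separate, relaxed molecules of the two sides at ωB97M-V/def2-TZVP//B3LYP-D3(BJ)/def2-SVP in the gas phase on the exo path, -48.7 kcal/mol, is higher than that on the endo path, -50.7 kcal/mol. Since enantiomers have the same energy, this gap can only come from the conformers computed.

We can also ask what the geometry's own level makes of the two barriers, and there the barrier in electronic energy above the separated molecules at B3LYP-D3(BJ)/def2-SVP in the gas phase on the exo path, 8.5 kcal/mol, is higher than that on the endo path, 6.0 kcal/mol.

That brings us to the fork itself. From the common zero, the barrier in electronic energy above the separated molecules at ωB97M-V/def2-TZVP//B3LYP-D3(BJ)/def2-SVP in the gas phase of the endo path lies 2.1 kcal/mol below that of the exo path. As the verdict of the computed barriers, the endo path is favoured over the exo path, of the paths computed.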